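`C/[N:7]=[NH+:4]\[C-:9](C)O.C[CH3:6]`

Read from the drawing, the reacting carbon C9 carries a methyl group and a hydroxyl group, the reacting nitrogen N7 carries a methyl group, and N4 between them carries one hydrogen: `C/[N:7]=[NH+:4]\[C-:9](C)O.C[CH3:6]>>C[NH:7][NH:4][C:9](C)(O)[CH2:6]C`. In this step, as in every member of its class, a carbon-carbon bond forms, a hydrogen-nitrogen bond forms, a carbon-hydrogen bond breaks and a nitrogen-nitrogen double bond becomes a single bond; the members are steps that start from two molecules, all from a public data set and recomputed here. The sorting looks at the changing bonds and at which of them share an atom, at nothing beyond in the molecules; the members hold up to 9 non-hydrogen atoms. The reactant `C/[N:7]=[NH+:4]\[C-:9](C)O` is an open chain running from N7 through N4 to C9. N7 and N4 are joined by a double bond, N4 and C9 by a single bond, and the formal charges are plus on N4 and minus on C9. The molecule as a whole is neutral. Its partner is ethane, `C[CH3:6]`, whose carbon C6 carries H6 and a methyl group beside two further hydrogens. In the step C6-H6 breaks, H6 passes to N7 in the new bond N7-H6, and C6 attaches to C9 in the new bond C9-C6. In the product `C[CH2:6][C:9](C)(O)[NH:4][NH:7]C`, which carries no formal charge, C9 bears an ethyl group through C6 beside its methyl group, hydroxyl group and N4, and N7 now bears the former H6. Gas phase, electronic energies, barriers from the separated molecules; the geometries come from B3LYP-D3(BJ)/def2-SVP. The barrier of this step: 30.0 kcal/mol at B3LYP-D3(BJ)/def2-SVP; 31.6 kcal/mol at ωB97M-V/def2-TZVP; the move, +1.6 kcal/mol. Of its class 44 steps are computed alike: for them that move has a median of +2.3 kcal/mol, and eight of ten lie between +0.8 kcal/mol and +4.4 kcal/mol: this step lies inside that span. For a next step computed alike expect the barrier at ωB97M-V/def2-TZVP within 2.1 kcal/mol of its barrier at B3LYP-D3(BJ)/def2-SVP plus the class's median: in the class itself that held for eight of ten or more of the steps. Taken as it is, this step's barrier at B3LYP-D3(BJ)/def2-SVP misses the one at ωB97M-V/def2-TZVP by 1.6 kcal/mol; once the median is added the distance is 0.7 kcal/mol (the sum: 32.3 kcal/mol): within the allowance. The 44 steps counted include this step.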